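Which groups sit on the reacting atoms as drawn? The step is written `O=[C:2]=[CH2:6].C[Si](C)(C)[C:4](C)=[C:3]=O>>C[Si](C)(C)[C@:4]1(C)[C:2](=O)[CH2:6][C:3]1=O`. In `[CH2:6]=[C:2]=O`, the unsubstituted ketene, C6 is a methylene end with two hydrogens, and C2 carries the oxygen and nothing further. In `C[C:4](=[C:3]=O)[Si](C)(C)C`, the substituted ketene, C4 bears a methyl group and a trimethylsilyl group, and C3 carries the oxygen. Each molecule has a chain of carbon, carbon and oxygen joined by two double bonds.

What kind of step is this?

As drawn, from left to right, this step is a [2+2] cycloaddition of two ketenes to a cyclobutane-1,3-dione.

Which new bonds does it make? Two bonds form, each between carbons of different ketenes. C6-C3 joins the methylene end of the unsubstituted ketene to the carbonyl carbon of the substituted one. C2-C4 joins the carbonyl carbon of the unsubstituted ketene to the carbon that bears the silicon.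

What becomes of the double bonds between carbons? C6-C2 drops to a single bond, and C4-C3 drops to a single bond. The carbon-oxygen double bonds remain in place. The bonds from C4 to silicon and to the methyl carbon remain as well, as do the two hydrogens on C6.

What is new in the product? Its ring has four members, all of them carbon. C2 and C3 are now ketone carbons, linked to each other through C6 on one side and through C4 on the other. C4 now holds the methyl and trimethylsilyl groups on the ring, and C6 is a ring methylene.

Both barriers are electronic energies in the gas phase, counted from the separated molecules, on geometries from B3LYP-D3(BJ)/def2-SVP. The barrier of this step: 31.0 kcal/mol at M06-2X/def2-TZVP; 29.9 kcal/mol at ωB97M-V/def2-TZVP; the move, -1.1 kcal/mol. For that change the class's median is -0.4 kcal/mol over 99 steps computed alike; eight of ten lie between -1.3 kcal/mol and +0.2 kcal/mol; this step lies inside that span. A small median move, -0.4 kcal/mol: what counts on a next step of this class computed alike is the allowance, 0.9 kcal/mol around the barrier at M06-2X/def2-TZVP with the median added: it held in eight of ten or more of these steps. For this step the sum is 30.6 kcal/mol and the barrier at ωB97M-V/def2-TZVP 29.9 kcal/mol: 0.7 kcal/mol apart, within the allowance; with nothing added the two barriers lie 1.1 kcal/mol apart; this step is itself among the 99 steps counted.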